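The forecaster saw the drawn structures, the bonds that change, the level and the medium, and it saw no number from the calculation. The reaction as drawn is `c1ccc(-n2nc(C)c(/C=C(/[C:3](=O)[O-:8])Br)c2C)cc1.C[CH2:2][Br:7]>>c1(c(C)nn(-c2ccccc2)c1C)/C=C(/[C:3]([O:8][CH2:2]C)=O)Br.[Br-:7]`. The drawing shows an SN2 attack on an alkyl halide by a carboxylate. The substrate has a five-membered ring with two nitrogens, two methyl groups and a phenyl group on nitrogen. An alkene links that ring to a carbon that bears bromine and the carboxylate group. In the bromoethane, C2 carries the bromine and a methyl group. O8 forms a new bond to C2, and C2-Br7 breaks, which gives the ethyl ester and bromide.

The forecaster reasoned that the bare anion and the bromoethane would attract each other, and that a real barrier should remain. It thought the charge shared over two oxygens would make the carboxylate only a moderate nucleophile. It argued that the vinylic bromine and the conjugated pyrazolyl alkene would pull electron density further from that group. The forecaster assumed that the methyl group on C2 would add to the barrier. On the other side, bromide should be a good leaving group, and forming the neutral ester should release energy. The forecaster expected C2-Br7 to stretch at the transition state. It reasoned that O8 would have to approach C2 closely, and that O8-C2 would stay longer than a finished ester single bond.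

Now for the numbers. The origin of the geometries and energies is the neural network potential OrbMol v2. Gas-phase electronic energy is meant, measured from the partners' complex, if nothing else is said. This displacement comes with a 16.0 kcal/mol barrier. The blind forecast of 18.0 kcal/mol for the barrier lay 2.0 kcal/mol too high. The path started from one starting conformer.

Next come the bonds themselves. Bond orders (Wiberg) and charges come from GFN2-xTB. How far have the bonds changed? The calculation yields a bond order of 0.29 for O8-C2 at the saddle point, a bond order of 0.53 for C2-Br7 and a bond order of 1.42 for C3-O8.

The lengths come next, with the new bond to oxygen taken up first. The ester shows an O8-C2 separation of 1.47 Å in the path's last minimum. Against that stands O8-C2 measuring 2.05 Å at the saddle point. The forecast of 2.00 Å for O8-C2 proved 0.05 Å too short.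

The bond to bromine remains. The bromoethane shows a C2-Br7 separation of 1.98 Å in the path's first minimum. Beside that stands C2-Br7 measuring 2.47 Å at the saddle point. The forecast of 2.35 Å for C2-Br7 came out 0.12 Å too short. The potential imitates ωB97M-V with def2-TZVPD.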